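Which groups sit on the reacting atoms of `CO[B:4](OC)[CH2:5][C:1](C(F)F)=[O:9]>>CO[B:4](OC)[O:9][C:1](C(F)F)=[CH2:5]`? Boron B4 carries two methoxy groups and is bonded to the methylene carbon C5. C5 is joined to the carbonyl carbon C1, and C1 bears a difluoromethyl group and the carbonyl oxygen O9.

The step drawn here, read from left to right, is a 1,3-shift of boron from carbon to oxygen in an alpha-boryl ketone.

What does the reactant look like around these four atoms? It is an open chain with no ring and no formal charge. Boron has three neighbours: two methoxy oxygens and C5. C5 has two hydrogens beside its bonds to B4 and C1. O9 is bonded to C1 alone, by a double bond. The ketone thus has the difluoromethyl group on one side of C1 and the boron-bearing methylene on the other.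

Which bonds must change? Four bonds are involved. B4-C5 breaks and B4-O9 forms, so boron exchanges its carbon neighbour for the carbonyl oxygen. C5-C1 rises to a double bond. C1-O9 drops to a single bond. No hydrogen moves, and the methoxy groups and the difluoromethyl group keep the bonds they have as drawn.

What is new in the product? Boron now bears three oxygen atoms, two from the methoxy groups and O9, and no carbon. O9 bridges boron and C1. C5 has become a terminal methylene end, double-bonded to C1, which still carries the difluoromethyl group. The product, like the reactant, is an open chain with no formal charge.

Gas phase, electronic energies, barriers from the reactant at its lowest located minimum; the geometries come from B3LYP-D3(BJ)/def2-SVP. +0.3 kcal/mol: by so much this step's barrier moves from B3LYP/def2-SVP, 31.8 kcal/mol, to B3LYP-D3(BJ)/def2-SVP, 32.1 kcal/mol. Eight of ten of the 59 steps of its class computed alike show a move between 0.0 kcal/mol and +1.6 kcal/mol, with a median of +0.9 kcal/mol: this step lies inside that span. In eight of ten or more of these steps the class's median, added to the barrier at B3LYP/def2-SVP, gave the barrier at B3LYP-D3(BJ)/def2-SVP to within 0.9 kcal/mol: on a next step of the class computed alike allow for that much. For this step the sum is 32.7 kcal/mol and the barrier at B3LYP-D3(BJ)/def2-SVP 32.1 kcal/mol: 0.6 kcal/mol apart, within the allowance; with nothing added the two barriers lie 0.3 kcal/mol apart; this step is one of the 59 steps counted.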